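`C[C:6](=O)[O:5]/[C:7](C)=[CH:9]\[C:2](C)=[N:4]\c1ccco1>>C[C:6](=O)[N:4](c1ccco1)/[C:2](C)=[CH:9]\[C:7](C)=[O:5]`

`C[C:6](=O)[O:5]/[C:7](C)=[CH:9]\[C:2](C)=[N:4]\C(F)(F)F>>C[C:6](=O)[N:4](C(F)(F)F)/[C:2](C)=[CH:9]\[C:7](C)=[O:5]`

One class holds both reactions shown: taken from left to right as drawn, either one is a 1,5-shift of an acyl group from oxygen to nitrogen.

The 2-furyl member and the trifluoromethyl member share one frame: an acetyl group with C6 as its carbonyl carbon, and a chain of N4, C2, C9, C7 and O5 with a methyl group on C2 and another on C7. On the left-hand side of each reaction, the acetyl group forms an ester with O5, O5 is bonded to C7, C7 is double-bonded to C9, and C2 is double-bonded to N4, an imine nitrogen. On the right-hand side of each, the acetyl group stands on N4, now an amide nitrogen, and C7 and O5 make up a ketone.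

For both members, N4-C6 is the new bond and O5-C6 breaks. C2-C9 rises to a double bond, and C7-O5 rises to a double bond. N4-C2 drops to a single bond, and C9-C7 drops to a single bond.

The one group that is changed is the group on N4. In the 2-furyl member it is a five-membered ring of four carbons and one oxygen, bonded to N4 through the ring carbon next to that oxygen. In the trifluoromethyl member it is a single carbon bearing three fluorines, bonded to N4. On both sides the group stands directly on N4, an atom whose bonds change. On the left-hand side, N4 links it to C2; on the right-hand side, N4 links it to C2 and C6. O5, C7 and C9 lie further off.

The level B3LYP-D3(BJ)/def2-SVP and electronic energy are common to the four reaction energies; a difference of 1.0 kcal/mol or less is too close to call; above that, the lower reaction energy is the more negative or less positive one; a reaction energy is, for both members, the difference between the reactant and the product, each at its lowest located minimum, left-hand side subtracted from right-hand side; the same structures, those optimised in the gas phase, are used in both media.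

Taken in the gas phase, the reaction energy is -4.7 kcal/mol in the 2-furyl member's case and -2.8 kcal/mol in the trifluoromethyl member's: the 2-furyl member is lower in reaction energy by 1.9 kcal/mol.

The reaction energies in a conductor-like polarizable continuum model of toluene are -4.9 kcal/mol (the 2-furyl member) and -3.1 kcal/mol (the trifluoromethyl member); the difference comes to 1.8 kcal/mol, and the lower value belongs to the 2-furyl member.

The trifluoromethyl member's reaction energy less the 2-furyl member's equals the energy of an exchange on paper, in which the trifluoromethyl member's reaction runs forwards and the 2-furyl member's backwards.

On going from the gas phase to the conductor-like model of toluene the reaction energy of the 2-furyl member shifts by -0.2 kcal/mol, the one of the trifluoromethyl member by -0.3 kcal/mol; that takes the difference from +1.9 kcal/mol to +1.8 kcal/mol: a change of 0.1 kcal/mol.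

The count for this class covers 168 pairs built from 147 reactions: signs aside, the median is 1.0 kcal/mol for a reaction energy's shift and 0.6 kcal/mol for a difference's change, and 1.2 kcal/mol bounds the change in eight pairs out of ten; a lower member can be named in the gas phase in 107 pairs: in the conductor-like model of toluene the same member is lower in 95, the other in none, and the call is too close in 12; this pair was itself counted.

If the pair is a new one of this class, take the difference in the conductor-like model of toluene to be its value in the gas phase: within 1.2 kcal/mol of that value eight times out of ten; the ranking is kept in 95 of 107 ranked pairs; the 0.6 kcal/mol of a difference compares with 1.0 kcal/mol for a reaction energy on its own: larger, though not double; what is measured is the change of medium, not the error of the continuum model.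

Carried over unchanged, this pair's difference would be off by 0.1 kcal/mol, within the 1.2 kcal/mol allowed; in the gas phase as in the conductor-like model of toluene, the lower reaction energy belongs to the 2-furyl member.

How often such an estimate holds was counted on some computed cases of the class; for further cases it may hold less often.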